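What bonds are made and broken in the step `CCC[C:11]1=[CH:2][CH2:10][CH:7]=[C:1](C)[CH2:8]1>>CCC[c:11]1[cH:2][cH:10][cH:7][c:1](C)[cH:8]1.[H][H]`, and what is its barrier? The bond to be made is H10-H8, and the bonds to be broken are C10-H10 and C8-H8. The step drawn here, read from left to right, is a loss of dihydrogen from a cyclohexa-1,4-diene to an arene. The reactant is a six-membered carbon ring with the double bonds C2-C11 and C1-C7. C11 bears a propyl group, C1 bears a methyl group, and C2 and C7 each bear one hydrogen. The two other ring atoms, C10 and C8, are methylene carbons opposite each other in the ring: C10 lies between C2 and C7, and C8 lies between C11 and C1. C10 bears H10 and one other hydrogen, and C8 bears H8 and one other hydrogen. The product `CCC[c:11]1[cH:2][cH:10][cH:7][c:1](C)[cH:8]1` has a benzene ring, in which C10 and C8 each bear one hydrogen and C10-C2, C10-C7, C11-C8 and C8-C1 gain double-bond character. All six ring bonds, C2-C11 and C1-C7 among them, are drawn alike. H10 and H8 now make up the molecule `[H][H]`. Gas phase, electronic energies, barriers from the reactant at its lowest located minimum; the geometries come from B3LYP-D3(BJ)/def2-SVP. The barrier of this step: 48.9 kcal/mol at B3LYP/def2-SVP; 46.5 kcal/mol at B3LYP-D3(BJ)/def2-SVP; the move, -2.4 kcal/mol. The 100 steps of its class computed alike show -2.3 kcal/mol in the median for that change, eight of ten between -2.5 kcal/mol and -1.9 kcal/mol: this step lies inside that span. For a next step computed alike expect the barrier at B3LYP-D3(BJ)/def2-SVP within 0.4 kcal/mol of its barrier at B3LYP/def2-SVP plus the class's median: the sum lay that near in eight of ten or more of the steps counted. For this step the sum of 48.9 kcal/mol and the median is 46.6 kcal/mol; the barrier at B3LYP-D3(BJ)/def2-SVP is 46.5 kcal/mol, 0.1 kcal/mol away, within the allowance; without the median the distance is 2.4 kcal/mol. The 100 steps counted include this step.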